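In the diene `[CH2:7]=[CH:5]/[CH:2]=[CH:1]/F` the fluorine sits directly on the reacting terminus C1, while the other terminus, C7, is an unsubstituted methylene end; C2 and C5 lie between them. In the ring partner `O=C1[CH:3]=[CH:9]C(=O)C(Cl)=C1` the reacting pair C9 and C3 is the alkene that carries only hydrogen, and each of these two carbons stands next to a carbonyl group. The chlorine sits on the other alkene of that six-membered ring and takes no part in the bond changes; the carbonyl carbon beside C9 is the one that adjoins the chlorine-bearing carbon. The labelled reaction is `F/[CH:1]=[CH:2]/[CH:5]=[CH2:7].O=C1C=C(Cl)C(=O)[CH:9]=[CH:3]1>>O=C1C=C(Cl)C(=O)[C@@H:9]2[CH2:7][CH:5]=[CH:2][C@@H:1](F)[C@H:3]12`. Two bonds form: C7-C9 is a new bond and C1-C3 is a new bond. Within the diene, C7-C5 drops to a single bond and C2-C1 drops to a single bond, while C5-C2 rises to a double bond. In the ring partner, C9-C3 drops to a single bond. The product `O=C1C=C(Cl)C(=O)[C@@H:9]2[CH2:7][CH:5]=[CH:2][C@@H:1](F)[C@H:3]12` thus holds a new six-membered carbon ring joined to the old one along C9-C3, with the fluorine on the carbon next to the junction. At the saddle point the reacting atoms form a ring of six atoms, and the approach is exo. How high is the barrier of this step, how much energy does the ring closure release, and how far do both numbers depend on the level at which they are evaluated? A convention is needed for the energies: the level is B3LYP-D3(BJ)/def2-SVP in the gas phase and the energies are given in electronic energy, unless something else is named; a barrier is counted from the separated molecules. The geometries were optimised at that level, and every other level is a single point on them. The optimisation level itself yields a barrier of 10.0 kcal/mol in electronic energy above the separated molecules at B3LYP-D3(BJ)/def2-SVP in the gas phase. For the whole step it returns a -43.0 kcal/mol reaction energy in electronic energy between the separate, relaxed molecules of the two sides at B3LYP-D3(BJ)/def2-SVP in the gas phase. With the dispersion term taken out and the basis set kept, the calculation finds a barrier of 20.9 kcal/mol in electronic energy above the separated molecules at B3LYP/def2-SVP//B3LYP-D3(BJ)/def2-SVP in the gas phase. As for that term by itself, at B3LYP-D3(BJ)/def2-SVP, in electronic energy, the D3(BJ) dispersion term lowers the barrier, counted from the separated molecules, by 10.9 kcal/mol. The next basis set leads to a barrier of 20.0 kcal/mol in electronic energy above the separated molecules at B3LYP/6-31G(d)//B3LYP-D3(BJ)/def2-SVP in the gas phase. In terms of the shift, set against B3LYP-D3(BJ)/def2-SVP, B3LYP/6-31G(d)//B3LYP-D3(BJ)/def2-SVP raises the barrier, counted from the separated molecules, by 10.0 kcal/mol, both in electronic energy in the gas phase. The reaction energy is then a -32.9 kcal/mol reaction energy in electronic energy between the separate, relaxed molecules of the two sides at B3LYP/6-31G(d)//B3LYP-D3(BJ)/def2-SVP in the gas phase. Next in the series stands a barrier of 12.1 kcal/mol in electronic energy above the separated molecules at M06-2X/6-31G(d)//B3LYP-D3(BJ)/def2-SVP in the gas phase; set against B3LYP-D3(BJ)/def2-SVP, M06-2X/6-31G(d)//B3LYP-D3(BJ)/def2-SVP raises the barrier, counted from the separated molecules, by 2.1 kcal/mol, both in electronic energy in the gas phase. With the other basis set of this family the result is a barrier of 13.7 kcal/mol in electronic energy above the separated molecules at M06-2X/6-311+G(d,p)//B3LYP-D3(BJ)/def2-SVP in the gas phase. Set against B3LYP-D3(BJ)/def2-SVP, M06-2X/6-311+G(d,p)//B3LYP-D3(BJ)/def2-SVP raises the barrier, counted from the separated molecules, by 3.8 kcal/mol, both in electronic energy in the gas phase. The remaining level has a barrier of 8.0 kcal/mol in electronic energy above the separated molecules at PBE0-D3(BJ)/def2-SVP//B3LYP-D3(BJ)/def2-SVP in the gas phase. Set against B3LYP-D3(BJ)/def2-SVP, PBE0-D3(BJ)/def2-SVP//B3LYP-D3(BJ)/def2-SVP lowers the barrier, counted from the separated molecules, by 2.0 kcal/mol, both in electronic energy in the gas phase.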